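Take the structures first: `C[C:1](=[CH2:6])[C:8](c1ccc(C#N)cc1)=[N+:5]=[N-:4]>>C[C:1]1=[C:8](c2ccc(C#N)cc2)[N:5]=[N:4][CH2:6]1`. On C8 sit the diazo nitrogens N5 and N4 and a benzene ring bearing a cyano group opposite its point of attachment. Beside it, C1 bears a methyl group and a double bond to the methylene end C6. Comparing the two sides, C6-N4 forms, C1-C8 rises to a double bond, and C6-C1 and C8-N5 drop to single bonds. The drawn product holds a five-membered ring. The step drawn here, read from left to right, is a 1,5-electrocyclisation of a vinyldiazo compound to a 3H-pyrazole.

What should such a closure cost? The forecaster reasoned that N4 carries much negative charge and that C6 is short of electrons, but was probably mistaken: the charge on N4 is largely formal, and donation from the diazo carbon tends to make C6 electron-rich. It expected the new bond to form with a small penalty for charge separation. It concluded that the closure should be facile. The forecaster judged that exchanging the charge-separated diazo unit for a cyclic azo compound with a new carbon-nitrogen sigma bond should release much energy.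

Both claims need numbers, and before any number, what is being counted has to be fixed: unless something else is named, an energy here is an electronic energy at ωB97M-V/def2-TZVP on geometries from B3LYP-D3(BJ)/def2-SVP in the gas phase, and a barrier is counted from the reactant at its lowest located minimum. How high, then, is the saddle point? The calculation gives a barrier of 25.1 kcal/mol in electronic energy above the reactant at its lowest located minimum at ωB97M-V/def2-TZVP//B3LYP-D3(BJ)/def2-SVP in the gas phase. The blind forecast of 15.0 kcal/mol for the barrier in electronic energy above the reactant at its lowest located minimum at ωB97M-V/def2-TZVP//B3LYP-D3(BJ)/def2-SVP in the gas phase came out 10.1 kcal/mol too low.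

Is the bare electronic energy the quantity to quote? With zero-point energy included, there is a barrier of 24.3 kcal/mol in electronic energy with zero-point energy above the reactant at its lowest located minimum at ωB97M-V/def2-TZVP//B3LYP-D3(BJ)/def2-SVP in the gas phase. And the thermal terms? The next quantity is the energy gap between saddle point and reactant once the zero-point and thermal energy of the nuclei and the pressure-volume term are counted. For this step, enthalpy yields a barrier of 23.7 kcal/mol in enthalpy above the reactant at its lowest located minimum at ωB97M-V/def2-TZVP//B3LYP-D3(BJ)/def2-SVP in the gas phase. Then comes a barrier of 25.3 kcal/mol in free energy (harmonic, 1 atm) above the reactant at its lowest located minimum at ωB97M-V/def2-TZVP//B3LYP-D3(BJ)/def2-SVP in the gas phase. Does the handling of the low modes matter? Treating them after Grimme yields a barrier of 25.0 kcal/mol in free energy (low modes after Grimme, 1 atm) above the reactant at its lowest located minimum at ωB97M-V/def2-TZVP//B3LYP-D3(BJ)/def2-SVP in the gas phase. Does the standard state matter? Changing it yields a barrier of 25.3 kcal/mol in free energy (harmonic, 1 M) above the reactant at its lowest located minimum at ωB97M-V/def2-TZVP//B3LYP-D3(BJ)/def2-SVP in the gas phase and a barrier of 25.0 kcal/mol in free energy (low modes after Grimme, 1 M) above the reactant at its lowest located minimum at ωB97M-V/def2-TZVP//B3LYP-D3(BJ)/def2-SVP in the gas phase.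

Every barrier so far rests on one method; what happens when it is swapped? The barrier in electronic energy above the reactant at its lowest located minimum in the gas phase, always with the saddle point and the minima on both sides as optimised at B3LYP-D3(BJ)/def2-SVP, comes to 23.9 kcal/mol at B3LYP-D3(BJ)/def2-SVP, 24.2 kcal/mol at B3LYP-D3(BJ)/def2-TZVP, 27.4 kcal/mol at M06-2X/6-311+G(d,p), 26.8 kcal/mol at M06-2X/6-31G(d) and 25.1 kcal/mol at ωB97M-V/def2-TZVP. How far does each stand from the level that made the geometries? Set against B3LYP-D3(BJ)/def2-SVP, B3LYP-D3(BJ)/def2-TZVP//B3LYP-D3(BJ)/def2-SVP moves the barrier, counted from the reactant at its lowest located minimum, by 0.3 kcal/mol, which counts as about the same, both in electronic energy in the gas phase. Set against B3LYP-D3(BJ)/def2-SVP, M06-2X/6-311+G(d,p)//B3LYP-D3(BJ)/def2-SVP raises the barrier, counted from the reactant at its lowest located minimum, by 3.5 kcal/mol, both in electronic energy in the gas phase, and set against B3LYP-D3(BJ)/def2-SVP, M06-2X/6-31G(d)//B3LYP-D3(BJ)/def2-SVP raises the barrier, counted from the reactant at its lowest located minimum, by 2.9 kcal/mol, both in electronic energy in the gas phase.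

What of a surrounding continuum? In the calculation, going from the gas phase to a conductor-like polarizable continuum model of toluene at B3LYP-D3(BJ)/def2-SVP, in electronic energy, moves the barrier, counted from the reactant at its lowest located minimum, by 0.3 kcal/mol, which counts as about the same, and going from the gas phase to the SMD (solvation model based on density) continuum model of toluene at B3LYP-D3(BJ)/def2-SVP, in electronic energy, moves the barrier, counted from the reactant at its lowest located minimum, by 0.7 kcal/mol, which counts as about the same. Likewise, going from the gas phase to a conductor-like polarizable continuum model of acetonitrile at B3LYP-D3(BJ)/def2-SVP, in electronic energy, moves the barrier, counted from the reactant at its lowest located minimum, by 0.7 kcal/mol, which counts as about the same, and going from the gas phase to the SMD (solvation model based on density) continuum model of acetonitrile at B3LYP-D3(BJ)/def2-SVP, in electronic energy, lowers the barrier, counted from the reactant at its lowest located minimum, by 1.3 kcal/mol.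

Where does the step lead? The path ends at a reaction energy in electronic energy between the minima at the two ends of the path at ωB97M-V/def2-TZVP//B3LYP-D3(BJ)/def2-SVP in the gas phase that comes to -17.2 kcal/mol. The calculation also has a reaction energy in electronic energy between the minima at the two ends of the path at B3LYP-D3(BJ)/def2-SVP in the gas phase that comes to -11.4 kcal/mol. A second count yields a reaction energy in electronic energy between the separate, relaxed molecules of the two sides at ωB97M-V/def2-TZVP//B3LYP-D3(BJ)/def2-SVP in the gas phase that comes to -16.2 kcal/mol. The blind forecast of -30.0 kcal/mol for the reaction energy in electronic energy between the separate, relaxed molecules of the two sides at ωB97M-V/def2-TZVP//B3LYP-D3(BJ)/def2-SVP in the gas phase came out 13.8 kcal/mol too low.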